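Reading the bonds off `O=[C:7]([N-:6][Cl:1])[C:9]1(C2CCCC2)CC1>>O=[C:7]=[N:6][C:9]1(C2CCCC2)CC1.[Cl-:1]`, we have C9-N6 to make, and C9-C7 and N6-Cl1 to break. C7-N6 rises to a double bond, so C7 ends up bound to N6 and to its oxygen alone. The chlorine leaves as a chloride ion, with the negative charge that N6 carries on the left. C9 is the carbon that changes partners: on the left it is joined to C7, on the right to N6. Both sides of the arrow carry a three-membered ring with a five-membered ring attached to it.

The step drawn here, read from left to right, is a Hofmann rearrangement of an N-haloamide anion to an isocyanate and a halide ion.

Which number do we call the barrier of this one saddle point? How high is it, where do we start the count, and what happens to it when the level of theory changes on the same geometries?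

The setting, unless another is named: electronic energy, ωB97M-V/def2-TZVP//B3LYP-D3(BJ)/ma-def2-SVP (with p functions on hydrogen), a conductor-like polarizable continuum model of water, with a barrier measured from the reactant at its lowest located minimum; the geometries were optimised in that medium too. For the saddle point of this step, the calculation gives a 19.3 kcal/mol barrier at ωB97M-V/def2-TZVP//B3LYP-D3(BJ)/ma-def2-SVP (with p functions on hydrogen) in a conductor-like polarizable continuum model of water, in electronic energy, above the reactant at its lowest located minimum.

The path also has a minimum at its reactant end, and that minimum is a starting point of its own. Counting from it, we write down a 19.3 kcal/mol barrier at ωB97M-V/def2-TZVP//B3LYP-D3(BJ)/ma-def2-SVP (with p functions on hydrogen) in a conductor-like polarizable continuum model of water, in electronic energy, above the minimum at the reactant end of the path.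

Next we turn to the level of theory, with the structures left as they are. Set side by side in the calculation, the barrier in electronic energy above the reactant at its lowest located minimum in a conductor-like polarizable continuum model of water, always with the saddle point and the minima on both sides as optimised at B3LYP-D3(BJ)/ma-def2-SVP (with p functions on hydrogen), comes to 12.2 kcal/mol at B3LYP-D3(BJ)/ma-def2-SVP (with p functions on hydrogen), 14.2 kcal/mol at B3LYP-D3(BJ)/def2-TZVP, 18.6 kcal/mol at ωB97X-D/def2-TZVP and 19.3 kcal/mol at ωB97M-V/def2-TZVP.

Where does the step lead from here? The step has a -49.2 kcal/mol reaction energy at B3LYP-D3(BJ)/ma-def2-SVP (with p functions on hydrogen) in a conductor-like polarizable continuum model of water, in electronic energy, between the minima at the two ends of the path. The calculation also gives a -41.1 kcal/mol reaction energy at ωB97M-V/def2-TZVP//B3LYP-D3(BJ)/ma-def2-SVP (with p functions on hydrogen) in a conductor-like polarizable continuum model of water, in electronic energy, between the minima at the two ends of the path.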